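In `[CH2:5]=[N+:4]=[N-:2].COC(=O)[CH:7]=[C:1](C)C>>COC(=O)[C@H:7]1[N:2]=[N:4][CH2:5][C:1]1(C)C`, C7 carries the methyl ester group and one hydrogen, and its neighbour C1 carries two methyl groups. On the other molecule, C5 is a methylene end, N2 is the terminal nitrogen with a formal negative charge, and N4 stands between them with a formal positive charge. So the carbon with the two methyl groups meets the methylene end, and the carbon with the ester group meets the terminal nitrogen. C5-C1 forms as a new bond, and N2-C7 forms as a new bond. C1-C7 drops to a single bond, and C5-N4 drops to a single bond. The product is a ring of five atoms: C1, C7, N2, N4 and C5.

The step drawn here, read from left to right, is a 1,3-dipolar cycloaddition of a diazo compound to an alkene.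

The saddle point and the minima on both sides were optimised at B3LYP-D3(BJ)/def2-SVP, and each other level here is a single point on those structures. How high is the climb to the saddle point? How much energy separates the two sides of the step? How far do these numbers differ from level to level?

Barriers are counted from the separated molecules; unless something else is named they are given in electronic energy, in the gas phase, at B3LYP-D3(BJ)/def2-SVP. For the climb, the calculation gives a barrier of 12.3 kcal/mol in electronic energy above the separated molecules at B3LYP-D3(BJ)/def2-SVP in the gas phase. The step as a whole comes with a reaction energy in electronic energy between the separate, relaxed molecules of the two sides at B3LYP-D3(BJ)/def2-SVP in the gas phase that comes to -26.2 kcal/mol.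

Next comes a change of basis set alone. The climb now stands at a barrier of 10.7 kcal/mol in electronic energy above the separated molecules at B3LYP-D3(BJ)/6-31G(d)//B3LYP-D3(BJ)/def2-SVP in the gas phase. For the whole step there is a reaction energy in electronic energy between the separate, relaxed molecules of the two sides at B3LYP-D3(BJ)/6-31G(d)//B3LYP-D3(BJ)/def2-SVP in the gas phase that comes to -30.0 kcal/mol. Going from B3LYP-D3(BJ)/def2-SVP to B3LYP-D3(BJ)/6-31G(d)//B3LYP-D3(BJ)/def2-SVP, in electronic energy in the gas phase, lowers the barrier, counted from the separated molecules, by 1.6 kcal/mol.

Then comes another functional, with another basis set as well. Here the climb is a barrier of 13.9 kcal/mol in electronic energy above the separated molecules at M06-2X/6-311+G(d,p)//B3LYP-D3(BJ)/def2-SVP in the gas phase. The whole step comes with a reaction energy in electronic energy between the separate, relaxed molecules of the two sides at M06-2X/6-311+G(d,p)//B3LYP-D3(BJ)/def2-SVP in the gas phase that comes to -32.9 kcal/mol. Going from B3LYP-D3(BJ)/def2-SVP to M06-2X/6-311+G(d,p)//B3LYP-D3(BJ)/def2-SVP, in electronic energy in the gas phase, raises the barrier, counted from the separated molecules, by 1.6 kcal/mol.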